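`C[c:1]1[n:2][n:5][cH:4][n:11][n:10]1.CS[CH:6]=[CH2:3]>>CS[C@H:6]1[C@:1]2(C)[N:2]=[N:5][C@@H:4]([N:11]=[N:10]2)[CH2:3]1`

`C[c:1]1[n:2][n:5][cH:4][n:11][n:10]1.C[CH:6]=[CH2:3]>>C[C@:1]12[N:2]=[N:5][C@H:4]([N:11]=[N:10]1)[CH2:3][C@@H:6]2C`

Read from left to right, both reactions drawn here are of one class: each is a Diels-Alder reaction of an azine with an alkene or allene.

In both reactions the azine is the same tetrazine, a six-membered ring running C1, N2, N5, C4, N11, N10, with a methyl group on C1 and a hydrogen on C4. Its four nitrogens form two adjacent pairs, N2-N5 and N10-N11, which separate the two ring carbons. The alkene in each reaction has a terminal methylene carbon, C3, doubly bonded to C6, and C6 carries one hydrogen and the group that varies. Two bonds form in both reactions, C1-C6 and C4-C3, and none of the drawn bonds breaks. C6-C3 drops to a single bond. In the former azine ring, C1-N2, C1-N10, N5-C4 and N11-C4 drop to single bonds, while N2-N5 and N10-N11 rise to double bonds. The one group changed stands on C6, an atom that gains a bond: the methylthio member has a methylthio group there, attached through sulfur, and the methyl member has a methyl group. Each product is a bicycle with C1 and C4 as bridgeheads, joined by three two-atom bridges: N2-N5, N10-N11 and C6-C3. The varied group stands on the carbon bridge, on the atom bonded to C1.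

A gap is called only where it is larger than 1.0 kcal/mol; one set of geometries, from B3LYP-D3(BJ)/def2-SVP, serves both levels; the barriers are given in electronic energy, in the gas phase; both members' barriers are counted from the separated molecules.

The methylthio member's barrier stands at 8.7 kcal/mol and the methyl member's at 9.7 kcal/mol at B3LYP-D3(BJ)/def2-SVP, a gap of 1.0 kcal/mol: too close to call.

The methylthio member comes to a barrier of 15.1 kcal/mol at ωB97M-V/def2-TZVP, the methyl member to one of 13.7 kcal/mol: the two lie 1.4 kcal/mol apart, and the methyl member has the lower barrier.

The methylthio member's barrier moves by +6.4 kcal/mol from B3LYP-D3(BJ)/def2-SVP to ωB97M-V/def2-TZVP, the methyl member's by +4.0 kcal/mol: the gap (the methyl member's barrier less the methylthio member's) goes from +1.0 kcal/mol to -1.4 kcal/mol and so moves by 2.4 kcal/mol.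

With 319 pairs of 277 reactions of this class counted, a gap moves by 0.6 kcal/mol in the median where a barrier moves by 4.0 kcal/mol (sizes alone), and by 1.6 kcal/mol or less in eight pairs of ten; taken over the 193 pairs whose gap is called at B3LYP-D3(BJ)/def2-SVP: the same order at ωB97M-V/def2-TZVP in 151, the other order in 6, too close to call in 36; this pair is one of those counted.

As for a further pair of this class, the gap at ωB97M-V/def2-TZVP is usually found within 1.6 kcal/mol of the gap at B3LYP-D3(BJ)/def2-SVP; a barrier by itself moves by 4.0 kcal/mol in the median, at least twice as far as a gap (0.6 kcal/mol); how true either level is lies outside these numbers.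

The gap of this pair moves by 2.4 kcal/mol, which lies beyond the 1.6 kcal/mol that covers eight cases of ten; too close to call at B3LYP-D3(BJ)/def2-SVP, the pair's order is called at ωB97M-V/def2-TZVP: the methyl member has the lower barrier.

How often such an estimate holds was counted on some computed cases of the class; for further cases it may hold less often.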